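How different is the barrier of this tetrazole step between two kinds of calculation, and what should I allow for on a next step of its class?

Let us start with what sits on the reacting atoms in `C[c:8]1[n:6][n:1][n:5](-c2cccc(C3CC3)c2)[n:3]1>>C[C:8]#[N+:3][N-:5]c1cccc(C2CC2)c1.[N:6]#[N:1]`: a methyl group stands on C8, and a phenyl ring with a cyclopropyl group at its meta position stands on N5. As drawn, from left to right, this step is a loss of dinitrogen from a 2,5-disubstituted tetrazole to a nitrile imine.

The reactant is built on a five-membered ring of one carbon and four nitrogens. Walk round it from the carbon: C8 is joined to N6, N6 to N1, N1 to N5, N5 to N3, and N3 back to C8. The methyl group and the phenyl ring are the only substituents on that ring; N1, N3 and N6 are bonded to their ring neighbours and to nothing else. The bonds of the methyl group, the phenyl ring and the cyclopropyl group stand outside the list of bonds that change.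

Two ring bonds break in this step: C8-N6 and N5-N1. Each of them ends at one atom of the pair N1 and N6, so that pair leaves the ring as a unit, and the remaining three ring atoms form an open chain in which N3 stays bonded to both C8 and N5. The products are `C[C:8]#[N+:3][N-:5]c1cccc(C2CC2)c1` and `[N:6]#[N:1]`. What is new in them is a triple bond between C8 and N3, a formal positive charge on N3, a formal negative charge on N5, which still bears the phenyl ring, and a triple bond between N1 and N6 in free dinitrogen, while C8 keeps its methyl group.

Both barriers are electronic energies in the gas phase, counted from the minimum at the reactant end of the path, on geometries from B3LYP-D3(BJ)/def2-SVP. This step's barrier reads 39.7 kcal/mol at B3LYP-D3(BJ)/def2-SVP and 36.3 kcal/mol at B3LYP-D3(BJ)/def2-TZVP, a move by -3.4 kcal/mol. Its class, 40 steps computed alike, has a median of -3.4 kcal/mol for that change, with eight of ten from -3.6 kcal/mol to -3.3 kcal/mol: this step lies inside that span. A next step of this class computed alike: its barrier at B3LYP-D3(BJ)/def2-SVP plus the class's median, give or take 0.2 kcal/mol, is what to expect at B3LYP-D3(BJ)/def2-TZVP: it held in eight of ten or more of these steps. For this step too the sum came within the allowance: 36.3 kcal/mol, 0.0 kcal/mol from its barrier at B3LYP-D3(BJ)/def2-TZVP.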